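Trace the step below from the reactant end of its path to the product end, and state where its transition state lies and how high it stands.

At the reactant end stand the two partners as drawn: `O=C(C(F)(F)F)/[CH:6]=[S+:1]/[O-:5].c1cncc(C[C:9]#[CH:4])c1>>O=C(C(F)(F)F)[C@H:6]1[S:1][O:5][C:9](Cc2cccnc2)=[CH:4]1`. The step drawn here, read from left to right, is a 1,3-dipolar cycloaddition of a sulfine (a thiocarbonyl oxide) to an alkyne. This sulfine has two forms, and this step starts from the one with the larger group on carbon across from the oxygen; its barrier and reaction energy count from that form alone.

In the sulfine `O=C(C(F)(F)F)/[CH:6]=[S+:1]/[O-:5]`, C6 carries one hydrogen and a carbonyl group that bears the trifluoromethyl group, and C6 is doubly bonded to S1. S1 bears the formal positive charge and is joined to O5, which bears the formal negative charge. In the alkyne `c1cncc(C[C:9]#[CH:4])c1`, C4 is the terminal carbon with its hydrogen, and C9 carries the methylene group that links the triple bond to the pyridine ring. Two bonds form: C6-C4 joins the carbon of the sulfine to the terminal alkyne carbon, and O5-C9 joins the oxygen to the inner alkyne carbon. The product `O=C([C@@H:6]1[CH:4]=[C:9](Cc2cccnc2)[O:5][S:1]1)C(F)(F)F` then holds a five-membered ring of C6, S1, O5, C9 and C4. In that ring C6-S1 drops to a single bond, and C4-C9, a triple bond in the alkyne, is drawn as a double bond. What the drawing leaves open is the height of the path and the place of its transition state.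

The setting, unless another is named: electronic energy, B3LYP-D3(BJ)/def2-SVP, the gas phase, with a barrier measured from the complex of the two partners. By bond order is meant the Wiberg bond order in the IAO basis, by charge the IAO charge.

The pairs to watch are C6 with C4 and O5 with C9, and in the calculation at 3% of the stretch of the path in which the bonds change, the electronic energy at B3LYP-D3(BJ)/def2-SVP in the gas phase is 11.5 kcal/mol above the complex of the two partners, with C6-C4 at 2.60 Å (bond order 0.07), O5-C9 at 2.57 Å (0.05).

Where does the transition state lie? The transition state is reached at 38% of the stretch of the path in which the bonds change. How high is the transition state? The calculation gives a barrier that comes to 20.8 kcal/mol above the complex of the two partners, in electronic energy at B3LYP-D3(BJ)/def2-SVP in the gas phase. The same saddle point also carries a barrier that comes to 28.2 kcal/mol above the complex of the two partners, in electronic energy at ωB97M-V/def2-TZVP//B3LYP-D3(BJ)/def2-SVP in the gas phase. Is this transition state early or late? At the transition state the two forming bonds stand, on average, at 31% of their change in bond order; under 40% counts as early and over 60% as late, so it is early; the per cent of the stretch measures something else, the place on the way. Along the path the bonds change in one stage.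

Then the atoms to look at are again C6 and C4, and O5 and C9: at 49% of the stretch of the path in which the bonds change, the electronic energy at B3LYP-D3(BJ)/def2-SVP in the gas phase is 18.2 kcal/mol above the complex of the two partners, with C6-C4 at 2.03 Å (bond order 0.55), O5-C9 at 2.06 Å (0.43).

The point at 49% of that stretch is not the path's end: its energy stands 73.2 kcal/mol above the minimum at the product end of the path. The step has a reaction energy that comes to -55.0 kcal/mol between the minima at the two ends of the path, in electronic energy at B3LYP-D3(BJ)/def2-SVP in the gas phase. The def2-SVP basis is too small for the bonds of oxidised sulfur. This step's reaction energy is better taken from ωB97M-V/def2-TZVP, which on the same geometries gives -48.5 kcal/mol.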